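A forecaster of this step saw the structures, the bonds that change, the level and the medium; it saw no number of the calculation. The reaction as drawn is `N1c2ccc(F)c(C#C[C@H]([C@H]([C@@H](C)O)[NH2+:10][C@@:7](OC(C)(C)C)(Oc3ccccc3)[O-:9])O)c2/C(=C/c2c(OC)cc[nH]2)C1=O.c1ccc[c:2]([nH:8]1)=[O:4]>>[C@H](O)([C@@H]([NH:10][C@:7]([OH:9])(Oc1ccccc1)OC(C)(C)C)[C@H](O)C)C#Cc1c(ccc2c1/C(C(N2)=O)=C/c1[nH]ccc1OC)F.c1c[c:2]([n:8]cc1)[OH:4]`. The step is a proton relay through 2-pyridone which converts a zwitterionic tetrahedral adduct into the neutral form.

The substrate holds a fluorine-bearing benzene ring fused to a lactam ring, a methoxy-substituted pyrrole, an alkyne and two hydroxyl groups, but the labels sit on one small part of it. There C7 is bonded to N10, O9, a phenoxy oxygen and a tert-butoxy oxygen. N10 bears H10 and a formal positive charge, and O9 bears a formal negative charge. The pyridone is a six-membered ring. In it N8 bears H8, and C2 bears the carbonyl oxygen O4. Two bonds form, O9-H8 and H10-O4, and two break, N10-H10 and N8-H8. In the products N10 and O9 are neutral, N8 is a ring nitrogen without hydrogen, and O4-C2 turns into a single bond.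

The forecaster reasoned that the separated charges on N10 and O9 would make the substrate a high-energy species. It reasoned that neutralising them should pay for the less favoured tautomer and be strongly downhill. The forecaster concluded that such a step should have a low barrier. The forecaster judged the alkoxide oxygen O9 to be the strongest driving partner, so H8 should be the proton that had moved furthest at the saddle point. The N8-H8 bond should be clearly stretched there. H10 was expected to stay mainly attached to N10. The forecaster pictured H10-O4 as a short contact and not a formed bond. It thought that negative charge on the pyridone ring should tighten that contact.

The energies and coordinates were produced by a neural network potential named OrbMol v2. Barriers start from the reactant-side minimum, in gas-phase electronic energy, except where stated; at the start of the path the molecules lie together as one complex. The overall balance of the step is a reaction energy of -2.1 kcal/mol between the two end minima, where the products stay together as one complex. At this level, and between these minima, the step is less downhill than the forecaster expected. This step has a barrier of 6.4 kcal/mol. The blind forecast of 3.0 kcal/mol for the barrier proved 3.4 kcal/mol too low. The path was followed from one initial conformer.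

Turning to the geometry, the reactant has N10-H10 at 1.05 Å at the path's start and N8-H8 measuring 1.05 Å at the start of the path. The product has O9-H8 measuring 0.99 Å at the path's end and H10-O4 measuring 0.99 Å at the path's end. Wiberg bond orders are those of GFN2-xTB. For the proton H8 the saddle point shows N8-H8 with a bond order of 0.43 in the transition structure and O9-H8 with a bond order of 0.44. For H10 the same structure has N10-H10 with a bond order of 0.51 and H10-O4 with a bond order of 0.36. Beyond the four bonds to hydrogen, the saddle point has C7-O9 with a bond order of 1.14 and O4-C2 with a bond order of 1.34.

In lengths, the transition state has O9-H8 of length 1.20 Å in the transition structure and N10-H10 measuring 1.22 Å in the transition structure. On the pyridone nitrogen the computed saddle point has N8-H8 at 1.28 Å in the transition state. The guess of 1.20 Å for N8-H8 turned out 0.08 Å too short. On the pyridone oxygen the same saddle point has H10-O4 of length 1.28 Å in the transition state. The guess of 1.50 Å for H10-O4 proved 0.22 Å too long. The potential stands in for ωB97M-V/def2-TZVPD. To agree with DFT on like steps, the energy of the saddle point was lowered by three tenths of a kcal/mol.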